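Bonds to make and break in `O=[S@@:6](c1ccccc1)[O:2][CH2:9][C:4](c1ccco1)=[CH2:1]>>O=[S:6](c1ccccc1)([CH2:1][C:4](c1ccco1)=[CH2:9])=[O:2]`: C1-S6 forms and C9-O2 breaks. As drawn, from left to right, this step is a [2,3] rearrangement of an allyl sulfinate to an allyl sulfone.

Reactant first. S6 carries a phenyl ring, an unlabelled oxygen on a double bond, and O2 on a single bond, and the drawing gives S6 a defined configuration. O2 links S6 to C9, a methylene carbon, and C9 is bonded to C4. C4 is the substituted alkene carbon: it bears a furan ring, attached through the ring carbon next to the furan oxygen, and its double bond runs to C1, a terminal methylene carbon with two hydrogens and nothing else on it.

Now the product, an isomer of the reactant. S6 has four partners here: the phenyl ring, two oxygens on double bonds, one of them O2, and C1. No configuration is drawn at S6. The allyl unit hangs from sulfur through C1, where the reactant has it hanging from oxygen through C9, and C9 is now the terminal methylene carbon. O2-S6 rises to a double bond, C4-C9 rises to a double bond, and C1-C4 drops to a single bond. Neither structure has a formal charge drawn on it. At the saddle point the reacting atoms form a ring of five atoms: S6, O2, C9, C4 and C1.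

The level is B3LYP-D3(BJ)/def2-SVP throughout, and the kind of energy is electronic; no structure was relaxed in a solvent model: each such model acts on the gas-phase geometries as they are; as its zero a barrier has the reactant at its lowest located minimum. From the gas phase to a conductor-like polarizable continuum model of acetonitrile this step's barrier goes from 38.3 kcal/mol to 34.5 kcal/mol; that makes a shift of -3.8 kcal/mol. Among the steps counted for the class, 98 in all, the shift of the barrier has -3.2 kcal/mol as its median and -4.6 kcal/mol to -2.5 kcal/mol as the span of eight in ten; this step does not belong to those counted and lies within that span. If a further step of this class is in question, take 3.2 kcal/mol off the value in the gas phase, and the result estimates that step's barrier in the conductor-like model of acetonitrile; the margin that goes with the estimate is 1.4 kcal/mol, the farthest that the span runs from its median; the margin is as wide as the shift scatters in the class and says nothing of a model's accuracy. On the present step 38.3 kcal/mol less 3.2 kcal/mol comes out at 35.1 kcal/mol; the barrier computed in the conductor-like model of acetonitrile is 34.5 kcal/mol, a distance of 0.6 kcal/mol, inside the margin; had nothing been taken off, 3.8 kcal/mol would lie between the two.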